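`C[Si](C)(C)O[C@H:7]1[CH2:5][N:1](C)[C:2]1=O`

The four-membered ring of the reactant carries a methyl group on N1, a carbonyl oxygen on C2 and a trimethylsilyloxy group on C7, as drawn in `C[Si](C)(C)O[C@H:7]1[CH2:5][N:1](C)[C:2]1=O>>C[N:1]=[C:2]=O.C[Si](C)(C)O[CH:7]=[CH2:5]`. As drawn, from left to right, this step is a [2+2] cycloreversion of a beta-lactam to an alkene and an isocyanate. The ring runs from N1 through C2 and C7 to C5 and back to N1. The N1-C2 link is the amide bond of the lactam. C5 is a methylene carbon between N1 and C7, and C7, the one stereocentre of the ring, bears a single hydrogen beside its silylated oxygen. Two ring bonds break, C7-C2 and C5-N1, and these two bonds share no atom. C7-C5 rises to a double bond, and N1-C2 rises to a double bond. The new alkene has a terminal methylene carbon at C5 and the silyl ether oxygen at C7, and the new isocyanate has C2 doubly bonded to both N1 and its oxygen. Barriers from the reactant at its lowest located minimum, in electronic energy, in the gas phase, on geometries optimised at B3LYP-D3(BJ)/def2-SVP. This step's barrier reads 57.5 kcal/mol at B3LYP-D3(BJ)/def2-SVP and 53.5 kcal/mol at B3LYP-D3(BJ)/def2-TZVP, a move by -4.0 kcal/mol. In its class, 43 steps computed alike, the same change comes to -4.8 kcal/mol in the median and to between -5.3 kcal/mol and -4.2 kcal/mol in eight of ten: this step lies over the upper end of that span. The barrier at B3LYP-D3(BJ)/def2-TZVP of a next step computed alike is estimated by its barrier at B3LYP-D3(BJ)/def2-SVP with the class's median added, give or take 0.6 kcal/mol: it held in eight of ten or more of these steps. With nothing added this step's barriers at B3LYP-D3(BJ)/def2-SVP and at B3LYP-D3(BJ)/def2-TZVP lie 4.0 kcal/mol apart; the sum with the median, 52.7 kcal/mol, is 0.8 kcal/mol off, outside the allowance. The 43 steps counted include this step.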